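`N#C[CH2:9][NH:2][CH:4]=O`

N2-H9 and C9-H9 are the two bonds at issue in `N#C[CH2:9][NH:2][CH:4]=O>>N#C[CH-:9][NH2+:2][CH:4]=O`. The steps of one class all share one pattern of changing bonds between the same elements; in this step a hydrogen-nitrogen bond forms and a carbon-hydrogen bond breaks; the members are steps that start from one molecule, taken from two public data sets and computed anew. The sorting looks at the changing bonds and at which of them share an atom, at nothing beyond in the molecule; the members hold up to 9 non-hydrogen atoms. The reactant is a neutral, open-chain formamide. Its formyl carbon C4 bears one hydrogen and a doubly bonded oxygen and is joined to N2. N2 is an amide nitrogen carrying one hydrogen of its own, and its remaining substituent is the methylene carbon C9. C9 carries two hydrogens, H9 among them, and the cyano group, whose carbon is triple-bonded to its nitrogen. C9 and N2 are direct neighbours, so H9 passes between two adjacent atoms of the chain. It leaves a carbon that bears the cyano group and lands on a nitrogen that bears the formyl group. C9-H9 breaks, and in the same step N2-H9 forms. N2-H9 is the one new bond of the product. N2 now bears two hydrogens and a formal positive charge, while C9 bears one hydrogen, the cyano group and a formal negative charge. Both barriers are electronic energies in the gas phase, counted from the minimum at the reactant end of the path, on geometries from B3LYP-D3(BJ)/def2-SVP. From B3LYP/def2-SVP to B3LYP-D3(BJ)/def2-SVP this step's barrier goes from 89.8 kcal/mol to 89.2 kcal/mol: by -0.6 kcal/mol. Over 223 steps of the class, computed alike, that change has a median of -0.2 kcal/mol; its middle eight tenths run from -0.6 kcal/mol to +0.2 kcal/mol: this step lies at the lower edge of that span. The class's median move is small, -0.2 kcal/mol, so it is the allowance that counts; the barrier at B3LYP-D3(BJ)/def2-SVP of a next step computed alike is estimated by its barrier at B3LYP/def2-SVP with the class's median added, give or take 0.4 kcal/mol: eight of ten or more of the counted steps lay inside. If nothing is added, this step's barrier at B3LYP/def2-SVP is 0.6 kcal/mol off the one at B3LYP-D3(BJ)/def2-SVP; adding the median gives 89.6 kcal/mol and leaves 0.4 kcal/mol: within the allowance. The 223 steps counted include this step.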